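`C[C:2](=[CH:7][CH-:1][N+:8](c1ccc([N+](=O)[O-])cc1)=[CH2:10])[CH3:5]>>C[C:2](/[CH:7]=[CH:1]\[N:8](c1ccc([N+](=O)[O-])cc1)[CH3:10])=[CH2:5]`

`CCC[N+:8](=[CH2:10])[CH-:1][CH:7]=[C:2](C)[CH3:5]>>CCC[N:8]([CH3:10])/[CH:1]=[CH:7]\[C:2](C)=[CH2:5]`

As drawn, from left to right, either reaction is a [1,6] shift of hydrogen from a methyl group, cis to the dipole on the far carbon of the vinyl group, to the methylene end of a vinyl azomethine ylide, giving an N-methyl-1-aminodiene.

Same in both the 4-nitrophenyl member and the propyl member: the reactant's chain runs from the methylene carbon C10 through N8, C1 and C7 to C2, and C2 bears two methyl groups. One of those methyl groups is C5, which holds the migrating hydrogen H5. N8 carries the formal plus charge and is double-bonded to C10, C1 carries the formal minus charge, and C7 is double-bonded to C2.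

The drawn changes are shared as well. H5-C10 forms and H5-C5 breaks. C5-C2 rises to a double bond and C7-C1 rises to a double bond. C2-C7 drops to a single bond and N8-C10 drops to a single bond. The formal charges on N8 and C1 are gone on the product side.

The one group that differs is the third substituent on N8: a 4-nitrophenyl ring in the 4-nitrophenyl member, a propyl chain in the propyl member. It stays bonded to N8 throughout. N8 itself makes and breaks no bond as drawn, and it stands right next to C10, the carbon that takes up H5. The nitro group of the 4-nitrophenyl member sits at the ring position opposite the bond to N8.

Products: in each one C10 is now a methyl group on N8, and C5-C2 and C7-C1 are the two double bonds of an aminodiene, with N8 on C1. The other methyl group on C2 stays untouched.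

Gaps of 1.0 kcal/mol or less are left uncalled; both members' barriers are counted from the reactant at its lowest located minimum; one set of geometries, from B3LYP-D3(BJ)/def2-SVP, serves both levels; every barrier below is an electronic energy in the gas phase.

The 4-nitrophenyl member's barrier stands at 6.0 kcal/mol and the propyl member's at 8.1 kcal/mol at M06-2X/def2-TZVP; the gap is 2.1 kcal/mol, and the lower barrier is the 4-nitrophenyl member's.

At ωB97M-V/def2-TZVP the calculation gives 5.6 kcal/mol for the 4-nitrophenyl member and 6.7 kcal/mol for the propyl member: the two lie 1.1 kcal/mol apart, and the 4-nitrophenyl member has the lower barrier.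

The barriers move by -0.4 kcal/mol for the 4-nitrophenyl member and by -1.4 kcal/mol for the propyl member between M06-2X/def2-TZVP and ωB97M-V/def2-TZVP: the gap (the propyl member's barrier less the 4-nitrophenyl member's) goes from +2.1 kcal/mol to +1.1 kcal/mol and so moves by 1.0 kcal/mol.

With 41 pairs of 49 reactions of this class counted, the sizes of the moves have these medians: 0.4 kcal/mol for a barrier, 0.3 kcal/mol for a gap; for eight of ten gaps the move is 0.6 kcal/mol or less; 22 of the pairs have a gap that is called at M06-2X/def2-TZVP: at ωB97M-V/def2-TZVP the order is kept in 21 of these, turned round in none and too close to call in 1; this pair is one of those counted.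

Turning to a further pair of the class, the estimate of the gap at ωB97M-V/def2-TZVP is the gap at M06-2X/def2-TZVP, to within 0.6 kcal/mol in eight cases of ten; against a gap's 0.3 kcal/mol, a barrier's own median move is 0.4 kcal/mol: more, but not twice as much; the 0.6 kcal/mol comes from the spread of the gaps' moves and says nothing of the error of either level.

For this pair the gap's move is 1.0 kcal/mol: beyond the 0.6 kcal/mol that covers eight cases of ten; the 4-nitrophenyl member has the lower barrier at M06-2X/def2-TZVP and at ωB97M-V/def2-TZVP alike: the order holds.

How often such an estimate holds was counted on some computed cases of the class; for further cases it may hold less often.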